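Two bonds have to form and two have to break in `O=C(C(F)(F)F)[c:6]1nc[cH:4][n:2][n:7]1.CCOC(=O)C[C:1]#[CH:9]>>CCOC(=O)C[c:1]1[c:6](C(=O)C(F)(F)F)nc[cH:4][cH:9]1.[N:2]#[N:7]`: C6-C1 and C4-C9 form, C6-N7 and N2-C4 break. Before any energy comes in, what can the drawing itself establish? The ring of `O=C([c:6]1nc[cH:4][n:2][n:7]1)C(F)(F)F` has six atoms, three of them nitrogen. N2 and N7 stand side by side in it, C4 carries a hydrogen, and C6 carries the trifluoroacetyl group. In `[CH:9]#[C:1]CC(=O)OCC` the triple bond joins C9, which carries a hydrogen, to C1, which carries the methylene end of the ethyl ester chain. On the right stands `CCOC(=O)Cc1cccnc1C(=O)C(F)(F)F`, whose ring has six atoms, one of them nitrogen. N2 and N7 leave as `N#N`.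

As drawn, from left to right, this step is a Diels-Alder reaction of a triazine or pyridazine with an alkyne in which dinitrogen leaves in the same kinetic step. From the saddle point the path followed at this level leads down to the aromatic ring and dinitrogen and passes the bicyclic adduct's geometry without stopping at a minimum.

What has to be known next? How high does the saddle point stand, and is that height one number or several? Which energy is meant, counted from where, and by which method? An answer needs its terms fixed first: here the level is ωB97M-V/def2-TZVP//B3LYP-D3(BJ)/def2-SVP in the gas phase, energies are told in electronic energy and a barrier is measured from the separated molecules, save where something else is named. The saddle point carries a 19.0 kcal/mol barrier at ωB97M-V/def2-TZVP//B3LYP-D3(BJ)/def2-SVP in the gas phase, in electronic energy, above the separated molecules.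

Does that figure stay put once the method changes? The test is to keep the geometries and change only the way their energies are evaluated. With the saddle point and the minima on both sides kept as optimised at B3LYP-D3(BJ)/def2-SVP, the barrier in electronic energy above the separated molecules in the gas phase comes to 11.6 kcal/mol at B3LYP-D3(BJ)/def2-SVP, 10.2 kcal/mol at B3LYP-D3(BJ)/6-31G(d), 19.6 kcal/mol at M06-2X/def2-TZVP and 19.0 kcal/mol at ωB97M-V/def2-TZVP. Set against the method that produced the geometries, what does each change amount to? Staying with the same functional, from B3LYP-D3(BJ)/def2-SVP to B3LYP-D3(BJ)/6-31G(d)//B3LYP-D3(BJ)/def2-SVP the barrier, counted from the separated molecules, falls by 1.4 kcal/mol; both barriers are in electronic energy in the gas phase. With another functional and another basis set, from B3LYP-D3(BJ)/def2-SVP to M06-2X/def2-TZVP//B3LYP-D3(BJ)/def2-SVP the barrier, counted from the separated molecules, rises by 8.0 kcal/mol; both barriers are in electronic energy in the gas phase.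

One question about the medium remains: what happens to the height once a solvent continuum surrounds the molecules? Two solvents enter, each under two models. The barrier, counted from the separated molecules, rises by 3.1 kcal/mol on the way from the gas phase into a conductor-like polarizable continuum model of acetonitrile, at B3LYP-D3(BJ)/def2-SVP, in electronic energy, and the barrier, counted from the separated molecules, rises by 4.1 kcal/mol on the way from the gas phase into the SMD (solvation model based on density) continuum model of acetonitrile, at B3LYP-D3(BJ)/def2-SVP, in electronic energy. The second solvent comes next under the same two models: the barrier, counted from the separated molecules, rises by 1.8 kcal/mol on the way from the gas phase into a conductor-like polarizable continuum model of toluene, at B3LYP-D3(BJ)/def2-SVP, in electronic energy, and the barrier, counted from the separated molecules, rises by 3.4 kcal/mol on the way from the gas phase into the SMD (solvation model based on density) continuum model of toluene, at B3LYP-D3(BJ)/def2-SVP, in electronic energy.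

Where does the step lead? The step ends with a -102.3 kcal/mol reaction energy at ωB97M-V/def2-TZVP//B3LYP-D3(BJ)/def2-SVP in the gas phase, in electronic energy, between the minima at the two ends of the path. The calculation also finds a -98.4 kcal/mol reaction energy at B3LYP-D3(BJ)/def2-SVP in the gas phase, in electronic energy, between the minima at the two ends of the path.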